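`CC[C:3]#[N+:5][N-:7]C.Fc1ccc([C:6]#[CH:1])cc1`

The bonds to make are C3-C1 and N7-C6, and none is drawn as broken outright: `CC[C:3]#[N+:5][N-:7]C.Fc1ccc([C:6]#[CH:1])cc1>>CC[c:3]1[n:5][n:7](C)[c:6](-c2ccc(F)cc2)[cH:1]1`. As drawn, from left to right, this step is a 1,3-dipolar cycloaddition of a nitrile imine to an alkyne. The nitrile imine `CC[C:3]#[N+:5][N-:7]C` carries its reacting atoms in a chain of three: C3, N5 and N7. C3 holds an ethyl group and is triple-bonded to N5. N5 bears the formal positive charge and has nothing beyond its two neighbours in the chain. N7 bears the formal negative charge and a methyl group. The alkyne `Fc1ccc([C:6]#[CH:1])cc1` is terminal: C1 holds one hydrogen, and C6 holds a benzene ring with fluorine para to the alkyne. A triple bond joins C1 and C6. The new bonds pair the ends of the chain with the ends of the alkyne: C3 bonds to C1, the carbon with the hydrogen, and N7 bonds to C6, the carbon with the aryl group. In the product `CC[c:3]1[n:5][n:7](C)[c:6](-c2ccc(F)cc2)[cH:1]1` the formal charges are gone, and the atoms make one five-membered ring, a pyrazole, in the sequence C3, N5, N7, C6, C1. Drawn with localised bonds, C3-N5 and C1-C6 are each a double bond in that ring. The methyl-bearing nitrogen and the aryl-bearing carbon are neighbours there, and N5 is a ring nitrogen with no substituent. A barrier is counted from the separated molecules; the level is B3LYP-D3(BJ)/def2-SVP throughout, and the kind of energy is electronic; every structure stays as optimised in the gas phase; a solvent model changes the energy alone. For this step the calculation gives a barrier of 2.2 kcal/mol in the gas phase and of 3.4 kcal/mol in a conductor-like polarizable continuum model of toluene: a change of +1.2 kcal/mol. With 341 steps of this class counted, eight of ten shifts lie from +0.8 kcal/mol to +1.7 kcal/mol, around a median of +1.2 kcal/mol; this step, itself counted, lies within that span. When a further step of the class is taken up, to get the barrier in the conductor-like model of toluene, add 1.2 kcal/mol to the one in the gas phase, the margin being 0.5 kcal/mol, the farthest that the span runs from its median; the margin is on the shift alone, not on how true the continuum model is. Put to this step, the rule gives 2.2 kcal/mol plus 1.2 kcal/mol, or 3.4 kcal/mol: to the tenth the barrier computed in the conductor-like model of toluene; had nothing been added, 1.2 kcal/mol would lie between the two.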